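`N#CC[N:1]=[N+:8]=[N-:3].N#C[C:2]#[CH:5]`

Bonds to make, N1-C5 and N3-C2, and bonds to weaken, N8-N3 and C5-C2, all in one line: `N#CC[N:1]=[N+:8]=[N-:3].N#C[C:2]#[CH:5]>>N#CC[n:1]1[n:8][n:3][c:2](C#N)[cH:5]1`. The step drawn here, read from left to right, is a 1,3-dipolar cycloaddition of an azide to an alkyne.

The azide is cyanomethyl azide. Its chain of three nitrogens runs N1, N8, N3. N1 carries a methylene carbon, and that carbon carries a cyano group. N8, in the middle, is drawn with the formal positive charge; N3, at the other end, is drawn with the formal negative charge and bears no substituent. N8-N3 is drawn as a double bond.

The alkyne is cyanoacetylene. C5 is its terminal carbon and bears a hydrogen; C2 bears a cyano group. C5-C2 is drawn as a triple bond.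

The pairing as drawn: N1 bonds to C5, the carbon with the hydrogen, and N3 bonds to C2, the carbon with the cyano group. N8 takes no new bond to carbon. No bond breaks outright in this step: N8-N3 and C5-C2 both remain, as ring bonds. Nothing leaves, either: six heavy atoms from the azide and four from the alkyne all stay in the product.

New in the product is a five-membered ring of three nitrogens and two carbons, a triazole, closed by N1-C5 and N3-C2. The formal charges of the azide are gone. N1 bears the cyanomethyl group, C2 the cyano group and C5 the hydrogen, while N8 and N3 bear no substituent.

On geometries from B3LYP-D3(BJ)/def2-SVP throughout: electronic energies in the gas phase, with barriers from the separated molecules. This step's barrier reads 13.4 kcal/mol at B3LYP-D3(BJ)/def2-SVP and 18.6 kcal/mol at ωB97M-V/def2-TZVP, a move by +5.2 kcal/mol. The 131 steps of its class computed alike show +5.8 kcal/mol in the median for that change, eight of ten between +5.1 kcal/mol and +6.7 kcal/mol: this step lies inside that span. Add the class's median to a barrier at B3LYP-D3(BJ)/def2-SVP: in eight of ten or more of these steps the sum lay within 0.9 kcal/mol of the barrier at ωB97M-V/def2-TZVP; on a next step of the class allow for as much. For this step the sum is 19.2 kcal/mol and the barrier at ωB97M-V/def2-TZVP 18.6 kcal/mol: 0.6 kcal/mol apart, within the allowance; without the median added the miss is 5.2 kcal/mol; this step is itself among the 131 steps counted.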